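`[c:8]1c(OC[CH:5]=[CH2:7])c(cc2CC[C@H]3[C@@]4(C)CO[C@@H](OC)[C@@]3(CCC4)c12)C(C)C`

How far apart are C7 and C8 at the transition state of this step? Let us put the step on the board: `[c:8]1c(OC[CH:5]=[CH2:7])c(cc2CC[C@H]3[C@@]4(C)CO[C@@H](OC)[C@@]3(CCC4)c12)C(C)C>>[CH2:7]1[c:8]2c3c(CC[C@@H]4[C@]35CCC[C@]4(C)CO[C@H]5OC)cc(C(C)C)c2OC[CH:5]1`. As drawn, the step is a closure of a six-membered ring by an aryl radical on an allyl group.

In the reactant, C8 is the radical centre on the aromatic ring. One ring neighbour of C8 carries an oxygen, and the allyl group hangs on that oxygen. The next ring carbon along bears the isopropyl group. The other ring neighbour of C8 is bonded to the quaternary carbon of the polycyclic frame. Within the allyl group, a methylene joins the oxygen to C5, and C5 is doubly bonded to the terminal C7.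

What has to change? We draw one new bond, C7-C8, and no drawn bond breaks. C7-C5 turns into a single bond. The new ring in the product runs through C8, C7, C5, the methylene, the oxygen and the ring carbon bearing it, and the radical centre sits on C5.

So what do the two bonds look like at the saddle point? The transition state shows C7-C8 of length 2.32 Å in the transition structure, alongside C7-C5 at 1.35 Å at the transition state. For comparison, the reactant has C7-C5 measuring 1.32 Å at the path's reactant end. For the product we write C7-C8 at 1.52 Å at the path's end and C7-C5 at 1.49 Å in the path's last minimum.

How high is the climb? Before any energy, we write up the setting: gas-phase free energy (low modes treated after Grimme, 1 atm and 298 K), with barriers measured from the minimum at the start of the path. Both geometries and energies were computed with a neural network potential, OrbMol v2. For this closure the computation returns a barrier that comes to 8.4 kcal/mol. And where does the step finish? We note a reaction energy of -29.5 kcal/mol from start to end of the path. The barrier comes from one initial conformer. The potential approximates ωB97M-V in def2-TZVPD.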